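`C[Si](C)(C)O/[CH:3]=[CH:2]/[CH2:9][N:4]=[N+:6]=[N-:5]`

What sits where in the drawing: a trimethylsilyloxy group on C3, one end of the C2-C3 double bond, and an azide joined through N4 to C9, the methylene next to C2. The step as drawn: `C[Si](C)(C)O/[CH:3]=[CH:2]/[CH2:9][N:4]=[N+:6]=[N-:5]>>C[Si](C)(C)O[C@@H:3]([CH:2]=[CH2:9])[N:5]=[N+:6]=[N-:4]`. The step drawn here, read from left to right, is a [3,3]-sigmatropic shift of an allylic azide (Winstein rearrangement).

The reactant is one open chain: silicon with its three methyl groups, the oxygen, then C3 and C2, each carrying one hydrogen and drawn trans across their double bond, then C9 with two hydrogens, then the azide atoms N4, N6 and N5. N6 carries the formal positive charge, and N5, the terminal atom, carries the formal negative charge. Two drawn sigma bonds change. N5-C3 forms, putting the terminal azide nitrogen on the oxygen-bearing carbon. N4-C9 breaks. C2-C3 drops to a single bond, and C9-C2 rises to a double bond. In the product, C3 is a stereocentre carrying hydrogen, the trimethylsilyloxy group, the azide through N5, and a vinyl group made of C2 and C9.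

Both barriers count from the reactant at its lowest located minimum, at B3LYP-D3(BJ)/def2-SVP in the gas phase, with geometries and harmonic frequencies of that level; in this class one molecule passes through the saddle point. The zero-point energy is the vibrational energy left at absolute zero; the saddle point's share less the starting point's is added to the electronic barrier. This step's barrier is 21.0 kcal/mol in electronic energy and 19.8 kcal/mol with zero-point energy: a correction of -1.2 kcal/mol. -1.4 kcal/mol is the median correction over 71 of the class's steps, and -1.6 kcal/mol to -1.1 kcal/mol holds four in five of them; the step told here lies inside that range. Taking 1.4 kcal/mol off the electronic barrier of each of these steps gave the one with zero-point energy to within 0.3 kcal/mol in at least four cases in five: the margin to keep. Tried on this step: 21.0 kcal/mol with 1.4 kcal/mol taken off comes to 19.6 kcal/mol; the calculation gives 19.8 kcal/mol: 0.2 kcal/mol off, inside the margin.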